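`O=[S:3]1(=O)[CH2:2][CH:8]=[CH:7][C@@H:4]1c1ccccc1Cl>>O=[S:3]=O.Clc1ccccc1/[CH:4]=[CH:7]/[CH:8]=[CH2:2]`

`O=[S:3]1(=O)[CH2:2][CH:8]=[CH:7][C@H:4]1c1ccc(Br)cc1>>O=[S:3]=O.Brc1ccc(/[CH:4]=[CH:7]/[CH:8]=[CH2:2])cc1`

One class holds both reactions shown: taken from left to right as drawn, either one is a cheletropic loss of sulfur dioxide from a 3-sulfolene to a diene.

The reacting core is the same in the 2-chlorophenyl member and the 4-bromophenyl member. The left-hand side of each is one molecule built on a five-membered ring of one sulfur atom and four carbon atoms. The ring runs from S3 through C2, C8, C7 and C4 back to S3, with two oxygen atoms on S3 and a double bond between C8 and C7. The right-hand side of each holds two separate molecules: sulfur dioxide and an open-chain diene with the carbon chain C2, C8, C7, C4. The bonds C2-S3 and C4-S3 break. C2-C8 rises to a double bond, C7-C4 rises to a double bond, and C8-C7 drops to a single bond. The one group that is changed is the aryl group on C4, which is 2-chlorophenyl in one member and 4-bromophenyl in the other. On both sides this group is bonded directly to C4, an atom whose bonds change. Each halogen stands further off on the phenyl ring: in the 2-chlorophenyl member, chlorine sits next to the ring carbon attached to C4, and in the 4-bromophenyl member, bromine sits opposite that ring carbon.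

Only the medium changes; the reaction energies stay electronic and at B3LYP-D3(BJ)/def2-SVP; the four numbers rest on the structures optimised in the gas phase; lower means more negative or less positive, and a lower member is named only where the two differ by more than 1.0 kcal/mol; one definition serves both members: right-hand side less left-hand side, taken between the separate, relaxed molecules of the two sides.

For the reaction energy in the gas phase the calculation returns 4.1 kcal/mol for the 2-chlorophenyl member and 3.4 kcal/mol for the 4-bromophenyl member; with a difference of 0.7 kcal/mol no lower member is named.

The reaction energies in a conductor-like polarizable continuum model of acetonitrile are 7.5 kcal/mol (the 2-chlorophenyl member) and 6.3 kcal/mol (the 4-bromophenyl member); the 4-bromophenyl member's reaction energy is the lower of the two, by 1.2 kcal/mol.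

On paper, the 4-bromophenyl member's reaction forwards and the 2-chlorophenyl member's backwards add up to an exchange, whose energy is the 4-bromophenyl member's reaction energy less the 2-chlorophenyl member's.

From the gas phase to the conductor-like model of acetonitrile, +3.4 kcal/mol is the shift of the 2-chlorophenyl member's reaction energy and +2.9 kcal/mol that of the 4-bromophenyl member's; the difference reads -0.7 kcal/mol in the gas phase and -1.2 kcal/mol in the conductor-like model of acetonitrile and so changes by 0.5 kcal/mol.

From 285 reactions of this class 365 pairs were formed and counted: the median shift of a reaction energy is 3.2 kcal/mol in size, the median change of a difference 0.5 kcal/mol; eight in ten differences change by 0.9 kcal/mol or less; 269 pairs can be ranked in the gas phase, and in the conductor-like model of acetonitrile the ranking is unchanged in 258, reversed in none and lost, as too close, in 11; this pair was itself counted.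

For one more pair from the class, no correction is applied: the difference in the gas phase is taken over in the conductor-like model of acetonitrile, and eight times out of ten that misses by 0.9 kcal/mol or less; in 258 of the 269 ranked pairs the lower member stays the same; one reaction energy alone shifts by 3.2 kcal/mol in the median, at least double the 0.5 kcal/mol of a difference; agreement between the two settings is counted; the accuracy of the continuum model is a separate matter.

Held against that rule, this pair's difference changes by 0.5 kcal/mol, within the rule's 0.9 kcal/mol; in the gas phase no lower member can be named, while in the conductor-like model of acetonitrile the 4-bromophenyl member lies lower.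

How often such an estimate holds was counted on some computed cases of the class; for further cases it may hold less often.

With the geometries unchanged, a better level, ωB97M-V/def2-TZVP, gives gas-phase reaction energies of +13.9 kcal/mol for the 2-chlorophenyl member and +13.6 kcal/mol for the 4-bromophenyl member.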